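Before any energy is quoted, what do the structures themselves say? The five-membered ring `N#C[c:2]1[cH:3][cH:5]o[cH:7]1` has one oxygen atom, and both C5 and C7 are bonded to that oxygen. C2 carries the cyano group and stands next to C7; C3 carries a hydrogen and stands next to C5. The alkene `C[C:1]([N+](=O)[O-])=[CH2:8]` has a methyl group and a nitro group on C1, while C8 is a plain methylene end.

The product `C[C@@:1]1([N+](=O)[O-])[C@H:7]2O[C@H:5]([CH:3]=[C:2]2C#N)[CH2:8]1` tells which bonds must change. C5-C8 forms and C7-C1 forms. C5-C3 drops to a single bond, C2-C7 drops to a single bond, and C8-C1 drops to a single bond. C3-C2 rises to a double bond. The oxygen now bridges C5 and C7 in a bicyclic frame. At the transition state the reacting atoms form a ring of six atoms, and its shape is endo.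

How high is the saddle point, then? A sceptic has to ask back: high in what kind of energy, counted from where, with which method, in which medium? One convention has to be fixed, and here the level is ωB97M-V/def2-TZVP//B3LYP-D3(BJ)/def2-SVP in the gas phase and the energies are given in electronic energy, unless something else is named; a barrier is counted from the separated molecules. Under that convention the step has a barrier in electronic energy above the separated molecules at ωB97M-V/def2-TZVP//B3LYP-D3(BJ)/def2-SVP in the gas phase that comes to 20.8 kcal/mol.

What do the other methods give on the very same geometries? The answer is a row of values: with the saddle point and the minima on both sides kept as optimised at B3LYP-D3(BJ)/def2-SVP, the barrier in electronic energy above the separated molecules in the gas phase comes to 15.9 kcal/mol at B3LYP-D3(BJ)/def2-SVP, 16.5 kcal/mol at PBE0-D3(BJ)/def2-TZVP, 20.4 kcal/mol at ωB97X-D/6-311+G(d,p), 18.5 kcal/mol at ωB97X-D/def2-SVP and 20.8 kcal/mol at ωB97M-V/def2-TZVP. How does each stand against the method that produced the geometries? For one functional, set against B3LYP-D3(BJ)/def2-SVP, PBE0-D3(BJ)/def2-TZVP//B3LYP-D3(BJ)/def2-SVP moves the barrier, counted from the separated molecules, by 0.5 kcal/mol, which counts as about the same, both in electronic energy in the gas phase. For another, set against B3LYP-D3(BJ)/def2-SVP, ωB97X-D/def2-SVP//B3LYP-D3(BJ)/def2-SVP raises the barrier, counted from the separated molecules, by 2.6 kcal/mol, both in electronic energy in the gas phase. With the other basis set for that functional, set against B3LYP-D3(BJ)/def2-SVP, ωB97X-D/6-311+G(d,p)//B3LYP-D3(BJ)/def2-SVP raises the barrier, counted from the separated molecules, by 4.5 kcal/mol, both in electronic energy in the gas phase.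

What remains to ask is the medium. What does a surrounding continuum do to the same saddle point? For toluene in one model, going from the gas phase to a conductor-like polarizable continuum model of toluene at B3LYP-D3(BJ)/def2-SVP, in electronic energy, moves the barrier, counted from the separated molecules, by 0.8 kcal/mol, which counts as about the same. In the other model of it, going from the gas phase to the SMD (solvation model based on density) continuum model of toluene at B3LYP-D3(BJ)/def2-SVP, in electronic energy, moves the barrier, counted from the separated molecules, by 0.6 kcal/mol, which counts as about the same. For acetonitrile, going from the gas phase to a conductor-like polarizable continuum model of acetonitrile at B3LYP-D3(BJ)/def2-SVP, in electronic energy, lowers the barrier, counted from the separated molecules, by 1.7 kcal/mol. And finally, going from the gas phase to the SMD (solvation model based on density) continuum model of acetonitrile at B3LYP-D3(BJ)/def2-SVP, in electronic energy, lowers the barrier, counted from the separated molecules, by 2.6 kcal/mol.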